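What barrier does this step have in two kinds of calculation, and what do I allow for on a next step of its kind?

Let us read the groups at the reacting atoms off the reaction as drawn: `CCC/[C:5]([CH:4]=[CH2:8])=[CH:2]/[CH:9]=[C:7]=O>>CCC[C:5]1=[CH:4][CH2:8][C:7](=O)[CH:9]=[CH:2]1`. The step drawn here, read from left to right, is a six-electron ring closure of a dienylketene to a cyclohexa-2,4-dienone. The reacting atoms are C7 and C8, the two ends of a chain of six carbons that runs C7, C9, C2, C5, C4, C8. C7 is the central carbon of the ketene group: it bears the oxygen by a double bond and is doubly bonded to C9, which carries one hydrogen. C8 is the methylene end of a vinyl group, doubly bonded to C4. That vinyl group sits on C5, which also bears the propyl group and is doubly bonded to C2. The bond C7-C8 forms. C7-C9 drops to a single bond, C2-C5 drops to a single bond and C4-C8 drops to a single bond, while C9-C2 rises to a double bond and C5-C4 rises to a double bond. New in the product `CCC[C:5]1=[CH:4][CH2:8][C:7](=O)[CH:9]=[CH:2]1` is a six-membered carbon ring, in which C7 bears a carbonyl oxygen and C8 bears two hydrogens.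

Barriers from the reactant at its lowest located minimum, in electronic energy, in the gas phase, on geometries optimised at B3LYP-D3(BJ)/def2-SVP. This step's barrier is 10.9 kcal/mol at B3LYP-D3(BJ)/def2-SVP and 12.3 kcal/mol at B3LYP-D3(BJ)/def2-TZVP: it moves by +1.4 kcal/mol. Of its class 115 steps are computed alike: for them that move has a median of +1.3 kcal/mol, and eight of ten lie between +0.9 kcal/mol and +1.8 kcal/mol: this step lies inside that span. The barrier at B3LYP-D3(BJ)/def2-TZVP of a next step computed alike is estimated by its barrier at B3LYP-D3(BJ)/def2-SVP with the class's median added, give or take 0.5 kcal/mol: it held in eight of ten or more of these steps. If nothing is added, this step's barrier at B3LYP-D3(BJ)/def2-SVP is 1.4 kcal/mol off the one at B3LYP-D3(BJ)/def2-TZVP; once the median is added the distance is 0.1 kcal/mol (the sum: 12.2 kcal/mol): within the allowance. This step is itself among the 115 steps counted.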